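`[CH2:5]=[N+:8]=[N-:2].c1coc([C:6]#[CH:9])n1>>c1coc([C:6]2=[CH:9][CH2:5][N:8]=[N:2]2)n1`

`C[CH:5]=[N+:8]=[N-:2].c1coc([C:6]#[CH:9])n1>>C[C@H:5]1[N:8]=[N:2][C:6](c2ncco2)=[CH:9]1`

Taken from left to right as drawn, each of the two reactions is a 1,3-dipolar cycloaddition of a diazo compound to an alkyne.

One swap separates the two drawings: C5 of the hydrogen member carries two hydrogens, and in the methyl member a methyl group replaces one of them. Left-hand side, each reaction: two separate molecules. One is the diazo compound, the chain C5, N8, N2, with double bonds C5-N8 and N8-N2, a formal plus charge on N8 and a formal minus charge on N2. The other is the alkyne, with the triple bond C9-C6; C9 carries a hydrogen and C6 the oxazole ring. Right-hand side, each reaction: one molecule, with a new ring of five atoms, running C5, N8, N2, C6, C9 and back to C5. Two bonds form, the same in both members: C5-C9 and N2-C6. No bond between labelled atoms is gone. C5-N8 drops to a single bond, C9-C6 is a double bond on the right where the left has a triple bond, and the formal charges on N8 and N2 are gone. The changed group stands directly on C5 on both sides: on the left at the carbon end of the diazo chain, on the right at the ring carbon between N8 and C9. C5 is an atom whose bonds change, so the group sits on such an atom.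

Gas phase and electronic energy are common to the four reaction energies; the structures of reactants and products were optimised once, at B3LYP-D3(BJ)/def2-SVP, and both levels use them; reaction energies are ranked with their signs, the more negative being the lower, and not ranked at 1.0 kcal/mol or less apart; for both members the reaction energy is taken between the separate, relaxed molecules of the two sides, right-hand side less left-hand side.

For the reaction energy at M06-2X/def2-TZVP the calculation returns -55.7 kcal/mol for the hydrogen member and -57.2 kcal/mol for the methyl member: the methyl member is lower in reaction energy by 1.5 kcal/mol.

Taken at ωB97M-V/def2-TZVP, the reaction energy is -59.9 kcal/mol in the hydrogen member's case and -61.8 kcal/mol in the methyl member's, so that the methyl member lies 1.9 kcal/mol lower.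

On paper, the methyl member's reaction forwards and the hydrogen member's backwards add up to an exchange, whose energy is the methyl member's reaction energy less the hydrogen member's.

The hydrogen member's reaction energy shifts by -4.2 kcal/mol between M06-2X/def2-TZVP and ωB97M-V/def2-TZVP; the methyl member's shifts by -4.6 kcal/mol; the difference reads -1.5 kcal/mol at M06-2X/def2-TZVP and -1.9 kcal/mol at ωB97M-V/def2-TZVP and so changes by 0.4 kcal/mol.

In this class, where 566 pairs of 491 reactions are counted, the median sizes are 5.2 kcal/mol for the shift of a reaction energy and 0.4 kcal/mol for the change of a difference; in eight pairs out of ten the change stays at 0.7 kcal/mol or less; a lower member is named at M06-2X/def2-TZVP in 446 pairs; at ωB97M-V/def2-TZVP that member stays lower in 436, gives way in none, and the call is too close in 10; this pair was itself counted for the class.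

For a pair of the class that was not counted, estimate the difference at ωB97M-V/def2-TZVP by the one at M06-2X/def2-TZVP; eight times out of ten the two lie within 0.7 kcal/mol; the lower member stays the lower in 436 of 446 pairs that can be ranked; single reaction energies are shifted at least twice as much, 5.2 kcal/mol against 0.4 kcal/mol in the median; agreement between the two settings is counted; the accuracy of either level is a separate matter.

This pair's own difference changes by 0.4 kcal/mol between the two settings, within the rule's 0.7 kcal/mol; the ranking is the same both times: the methyl member lies lower at M06-2X/def2-TZVP and at ωB97M-V/def2-TZVP.

How often such an estimate holds was counted on some computed cases of the class; for further cases it may hold less often.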